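I start with what is drawn. The reactant is `COC/[CH:9]=[CH:2]/[CH2:8][CH2:6]/[CH:1]=[CH:4]/C`. A methyl group sits on C4. A methoxymethyl group sits on C9, and its oxygen stands one carbon away from that atom. C9 and C2 share one double bond. C1 and C4 share the other. Both double bonds are drawn trans. Between them lie two methylene carbons, C8 and C6, joined by a single bond. C8 is bonded to C2, and C6 is bonded to C1. That gives me a chain of six reacting carbons: C9, C2, C8, C6, C1, C4. Both substituents stand on its ends, the atoms that must meet.

Which bonds change? C4-C9 forms. C6-C8 breaks. C1-C6 rises to a double bond, and C8-C2 rises to a double bond. C4-C1 drops to a single bond, and C2-C9 drops to a single bond. The bond that breaks lies in the middle of the chain. The bond that forms joins its two ends. I call this a sigmatropic shift and move on.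

Now the fork. Both paths make and break the same bonds. They differ by name: one goes through a boat, the other through a chair. In both, the reacting atoms form a ring of six atoms at the transition state. The boat path ends in `[CH2:6]=[CH:1][C@@H:4](C)[C@H:9]([CH:2]=[CH2:8])COC`. The chair path ends in `[CH2:8]=[CH:2][C@H:9](COC)[C@@H:4](C)[CH:1]=[CH2:6]`. The two products have the same connectivity and differ in the relative configuration at C4 and C9.

What should the structures lead one to expect? The forecaster pictured both substituents in pseudo-equatorial positions in the chair. It argued that the boat would stack the two allyl halves face to face. The forecaster expected that C1 and C2 would come into close contact there. It argued that the chair would avoid an antibonding interaction across the middle. The forecaster reasoned that the preference of the parent framework would dominate. The forecaster expected that the chair path would have the lower barrier, and it guessed a figure for the gap as well.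

The level is ωB97M-V/def2-TZVP//B3LYP-D3(BJ)/def2-SVP in the gas phase and the energies are given in electronic energy, unless something else is named; a barrier is counted from the reactant at its lowest located minimum. The blind forecast that the chair path would have the lower barrier holds: the barrier in electronic energy above the reactant at its lowest located minimum at ωB97M-V/def2-TZVP//B3LYP-D3(BJ)/def2-SVP in the gas phase on the chair path, 40.7 kcal/mol, is lower than that on the boat path, 49.8 kcal/mol. As for the size, the blind forecast of 6.0 kcal/mol for the gap by which the chair path would lie below the other, both barriers taken in electronic energy above the reactant at its lowest located minimum at ωB97M-V/def2-TZVP//B3LYP-D3(BJ)/def2-SVP in the gas phase, came out 3.1 kcal/mol too small.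

I write the result down plainly. The chair path is favoured over the boat path, of the paths computed, and the barrier in electronic energy above the reactant at its lowest located minimum at ωB97M-V/def2-TZVP//B3LYP-D3(BJ)/def2-SVP in the gas phase of the chair path lies 9.1 kcal/mol below that of the boat path.

What about the two sides of the reaction? The reaction energy in electronic energy between the separate, relaxed molecules of the two sides at ωB97M-V/def2-TZVP//B3LYP-D3(BJ)/def2-SVP in the gas phase on the boat path, 1.2 kcal/mol, and that on the chair path, 1.2 kcal/mol, are about the same.

Where does the transition state sit on each path? The transition state is central in both paths.

Now I look inside the two saddle points. I need a measure for the bonds. By bond order is meant the Wiberg bond order in the IAO basis, by charge the IAO charge, at B3LYP-D3(BJ)/def2-SVP. I take the new bond, C4-C9. The share of its change in bond order that C4-C9 has made at the boat transition state, 40%, is smaller than that at the chair transition state, 48%. Then I take the bond that breaks, C6-C8. The share of its change in bond order that C6-C8 has made at the chair transition state, 60%, is smaller than that at the boat transition state, 67%. I stay with the boat for one more look at these two bonds. At the boat transition state, C6-C8 is further along than C4-C9.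

Do the four end carbons of the two bonds differ in charge between the paths? The two paths are about the same in the charge on C4, the charge on C6, the charge on C8 and the charge on C9, all at the transition state.

For my last look I turn to the method behind the geometries. The barrier in electronic energy above the reactant at its lowest located minimum at B3LYP-D3(BJ)/def2-SVP in the gas phase on the boat path, 41.9 kcal/mol, is higher than that on the chair path, 34.7 kcal/mol.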